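Here is the reaction you have to read, with its atoms labelled: `C[C:9](=[O:7])[C:5](C(F)(F)F)=[C:1]=[O:8].C1C[C:2](=[O:6])C1>>C[C:9]1=[C:5](C(F)(F)F)[C:1](=[O:8])[O:6][C:2]2(CCC2)[O:7]1`. The forecaster thought at once of the central ketene carbon C1, and it judged that atom to be exceptionally electrophilic.

The step drawn here, read from left to right, is a [4+2] cycloaddition of an alpha-oxoketene with a carbonyl compound to a 1,3-dioxin-4-one. Partner A is `C[C:9](=[O:7])[C:5](=[C:1]=[O:8])C(F)(F)F`, which bears C1, C5, O7, O8 and C9, and partner B is `[O:6]=[C:2]1CCC1`, which bears C2 and O6. Now read the drawing with me. C1 carries O8 and is doubly bonded to C5. C5 bears the trifluoromethyl group and is joined to C9, and C9 carries a methyl group and O7. Partner B is a four-membered ring of carbons with one carbonyl group, made up of C2 and O6. The product holds a six-membered ring, and one of its atoms also belongs to the four-membered ring.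

What has to change? Two new bonds form, O7-C2 and C1-O6. C9-C5 rises to a double bond. O7-C9 drops to a single bond, C5-C1 drops to a single bond, and C2-O6 drops to a single bond.

Which new bond would come on first? The forecaster reasoned that O6 should reach C1 first, and it expected the weakly nucleophilic O7 to add to the ketone carbon only as the ring closes. The forecaster pictured C1-O6 as already short at the saddle point, and it pictured O7-C2 as still long. The forecaster reasoned that the trifluoromethyl group on C5 should make C1 still more electrophilic and should lower the barrier. The forecaster argued that ordering two fragments into a cyclic transition state would still cost free energy. The forecaster concluded that one bond would be partly made and the other only starting, and it judged the transition state to be central.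

Now to the calculation. The saddle point has a single imaginary frequency of 126i cm-1. C1-O6 makes up 53% of the stretching of the two forming bonds in the imaginary mode, and O7-C2 makes up 47% of the stretching of the two forming bonds in the imaginary mode.

What are the distances there? Take the bond at the ketene carbon: the optimised structure has a C1-O6 distance of 1.94 Å at the transition state. The forecast of 1.95 Å for C1-O6 is 0.01 Å longer than the calculated value and counts as a hit. And the other new bond? Here the structure has an O7-C2 distance of 2.29 Å. The forecast of 2.40 Å for O7-C2 is 0.11 Å longer than the calculated value and counts as a hit. The closed ring has a C1-O6 distance of 1.38 Å at the product end of the path and an O7-C2 distance of 1.43 Å.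

How high is the climb? You need a convention for that: unless something else is named, an energy here is a free energy (low modes after Grimme, 1 atm) at ωB97X-D/def2-TZVP on geometries from B3LYP-D3(BJ)/def2-SVP in the gas phase, and a barrier is counted from the complex of the two partners. The calculation gives a barrier of 15.3 kcal/mol in free energy (low modes after Grimme, 1 atm) above the complex of the two partners at ωB97X-D/def2-TZVP//B3LYP-D3(BJ)/def2-SVP in the gas phase. The blind forecast of 17.0 kcal/mol for the barrier in free energy (low modes after Grimme, 1 atm) above the complex of the two partners at ωB97X-D/def2-TZVP//B3LYP-D3(BJ)/def2-SVP in the gas phase lies 1.7 kcal/mol over the calculated value and counts as a hit. Over the whole path comes a -13.6 kcal/mol reaction energy in free energy (low modes after Grimme, 1 atm) between the minima at the two ends of the path at ωB97X-D/def2-TZVP//B3LYP-D3(BJ)/def2-SVP in the gas phase.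

What does each partner pay at the saddle point? The electronic distortion energy of partner B at B3LYP-D3(BJ)/def2-SVP in the gas phase, 1.9 kcal/mol, is smaller than that of partner A, 17.5 kcal/mol. Beside these stands an electronic interaction energy of -20.7 kcal/mol between the two distorted partners at the transition state at B3LYP-D3(BJ)/def2-SVP in the gas phase.

And the orbitals? The gap from the HOMO of partner A to the LUMO of partner B at B3LYP-D3(BJ)/def2-SVP, 6.8 eV, is larger than the gap from the HOMO of partner B to the LUMO of partner A at B3LYP-D3(BJ)/def2-SVP, 4.5 eV.

One more convention before charges and bonds: by bond order is meant the Wiberg bond order in the IAO basis, by charge the IAO charge, at B3LYP-D3(BJ)/def2-SVP. Partner B has given up 0.18 e of charge at the transition state, and partner A has taken up 0.18 e of charge at the transition state. On O6 you find -0.40 e on O6 at the reactant end of the path, and then -0.35 e on O6 at the transition state.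

How far have the new bonds come? The transition state has a bond order of 0.31 for C1-O6 and a bond order of 0.11 for O7-C2. Alongside these stand a bond order of 1.13 for C9-C5, a bond order of 1.39 for C5-C1 and a bond order of 1.67 for C2-O6. C1-O6 stands at 31% of its change in bond order, and O7-C2 stands at 11% of its change in bond order. The two forming bonds have made 21% of their change in bond order on average. The blind forecast that the transition state would be central does not hold: the saddle point is early.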